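The propyl member starts from a chain of three nitrogens, `CCC[N-:4]/[N+:6](C)=[N:7]/C`, and the alkene `C[CH:8]=[CH2:5]`. N4 carries the propyl group and a formal negative charge, N6 in the middle carries a methyl group and a formal positive charge, and N7 carries a methyl group and is drawn double to N6. On the alkene, C8 bears the methyl group and C5 is the unsubstituted end. The reaction as drawn is `CCC[N-:4]/[N+:6](C)=[N:7]/C.C[CH:8]=[CH2:5]>>CCC[N:4]1[N:6](C)[N:7](C)[C@H:8](C)[CH2:5]1`. Two bonds form, N7-C8 and N4-C5. N7-N6 drops to a single bond, and C8-C5 drops to a single bond. The drawn product has a ring of five atoms. The trifluoroacetyl member, `C/[N:7]=[N+:6](\C)[N-:4]C(=O)C(F)(F)F`, keeps all of this and changes one group: a trifluoroacetyl group stands on N4 in place of the propyl group. The varied group sits directly on a reacting atom, with N4 at one end of the new bond N4-C5.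

From the structures one would expect the propyl group to act as a simple alkyl donor and to leave the negative charge concentrated on N4. The forecaster reasoned that the dipole would then stay reactive toward the alkene. The forecaster reasoned that the trifluoroacetyl group would drain the lone pair of N4 into its carbonyl. That drain should make N4 a much weaker nucleophile toward C5. The forecaster thought that the transition state would have to give back part of this delocalization at a cost in energy. The forecaster thought that the acyl group would also keep the dipole more rigid and harder to bend. No compensating gain was expected from the alkene. The forecaster concluded that the propyl member would have the lower barrier and that the gap would be clear.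

The level is ωB97M-V/def2-TZVP//B3LYP-D3(BJ)/def2-SVP in the gas phase, the energies are given in electronic energy and a barrier is counted from the separated molecules, unless something else is named. Each member's transition state is the endo one; the exo paths are not compared here. The blind forecast that the propyl member would have the lower barrier does not hold: the barrier in electronic energy above the separated molecules at ωB97M-V/def2-TZVP//B3LYP-D3(BJ)/def2-SVP in the gas phase for the propyl member, 27.2 kcal/mol, is higher than that for the trifluoroacetyl member, 15.0 kcal/mol. On the size of the gap, the blind forecast of 3.0 kcal/mol for the gap by which the propyl member would lie below the other, both barriers taken in electronic energy above the separated molecules at ωB97M-V/def2-TZVP//B3LYP-D3(BJ)/def2-SVP in the gas phase, came out 15.2 kcal/mol too large. In the calculation, the barrier in electronic energy above the separated molecules at ωB97M-V/def2-TZVP//B3LYP-D3(BJ)/def2-SVP in the gas phase of the propyl member lies 12.2 kcal/mol above that of the trifluoroacetyl member. For comparison, the barrier in electronic energy above the separated molecules at B3LYP-D3(BJ)/def2-SVP in the gas phase for the trifluoroacetyl member, 6.2 kcal/mol, is lower than that for the propyl member, 21.9 kcal/mol.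

Now the transition states. The charges are IAO charges and the bond orders are of Wiberg's kind, in the IAO basis, at B3LYP-D3(BJ)/def2-SVP. The varied group sits on N4. The bond to ask about next is N4-C5. N4-C5 and N7-C8 are about equally far along at the transition state of the propyl member, and N7-C8 and N4-C5 are about equally far along at the transition state of the trifluoroacetyl member. Across the pair, the two members are about the same in the share of its change in bond order that N7-C8 has made, the share of its change in bond order that N4-C5 has made, the charge on N4 and the charge on C8, all at the transition state. At the end of the step, the reaction energy in electronic energy between the separate, relaxed molecules of the two sides at ωB97M-V/def2-TZVP//B3LYP-D3(BJ)/def2-SVP in the gas phase for the propyl member, -35.7 kcal/mol, is higher than that for the trifluoroacetyl member, -45.6 kcal/mol. Two further reacting atoms remain, C5 and N7. The charge on C5 at the transition state of the trifluoroacetyl member, -0.22 e, is more positive than that at the transition state of the propyl member, -0.27 e, and the charge on N7 at the transition state of the trifluoroacetyl member, -0.17 e, is more positive than that at the transition state of the propyl member, -0.23 e. Does the charge on N7 at the transition state go along with the barrier here? In this pair the lower barrier in electronic energy above the separated molecules at ωB97M-V/def2-TZVP//B3LYP-D3(BJ)/def2-SVP in the gas phase goes with the less negative charge on N7 at the transition state.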